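`C1C[C:9](=[CH2:1])[C:7]1=[CH2:6].Fc1cc(F)cc([CH:5]=[O:4])c1`

The ring in which the bonds change has six atoms at the saddle point, C1, C9, C7, C6, C5 and O4, and the reaction as drawn is `C1C[C:9](=[CH2:1])[C:7]1=[CH2:6].Fc1cc(F)cc([CH:5]=[O:4])c1>>Fc1cc(F)cc([C@@H:5]2[CH2:6][C:7]3=[C:9](CC3)[CH2:1][O:4]2)c1`. As drawn, from left to right, this step is a hetero-Diels-Alder reaction of a diene with a heterodienophile. C7 and C9 are neighbouring atoms of a four-membered carbon ring, and each carries an exocyclic methylene end: C6 on C7, C1 on C9. In the other partner, the aldehyde carbon C5 is bonded to a benzene ring that bears two fluorine atoms, and O4 is the aldehyde oxygen. Two bonds form, C6-C5 and C1-O4. C5-O4 drops to a single bond. C6-C7 and C9-C1 each drop to a single bond, and C7-C9 rises to a double bond. The drawn product thus holds a new six-membered ring containing O4, fused to the four-membered ring that the diene brought along. The transition state is exo.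

The saddle point and the minima on both sides were optimised at B3LYP-D3(BJ)/def2-SVP in the gas phase, and every other level here is a single point on those geometries. Which way does each of these levels shift the barrier, and by how much? How high is the barrier at each level, and what reaction energy belongs to it? Energies are given in electronic energy at B3LYP-D3(BJ)/def2-SVP in the gas phase and a barrier is counted from the separated molecules, unless something else is named.

The levels are taken one functional name after another, and within each name one basis set after another. The sequence opens with B3LYP/6-31G(d) and B3LYP/def2-SVP. For the opening level of this pair, set against B3LYP-D3(BJ)/def2-SVP, B3LYP/6-31G(d)//B3LYP-D3(BJ)/def2-SVP raises the barrier, counted from the separated molecules, by 7.5 kcal/mol; both barriers are in electronic energy in the gas phase. For its companion, set against B3LYP-D3(BJ)/def2-SVP, B3LYP/def2-SVP//B3LYP-D3(BJ)/def2-SVP raises the barrier, counted from the separated molecules, by 8.3 kcal/mol; both barriers are in electronic energy in the gas phase. In the third single point, which carries another basis set on the geometry's own functional, set against B3LYP-D3(BJ)/def2-SVP, B3LYP-D3(BJ)/def2-TZVP//B3LYP-D3(BJ)/def2-SVP raises the barrier, counted from the separated molecules, by 3.3 kcal/mol; both barriers are in electronic energy in the gas phase. Two single points with a different functional remain. With the basis set of the geometry's own level, set against B3LYP-D3(BJ)/def2-SVP, ωB97X-D/def2-SVP//B3LYP-D3(BJ)/def2-SVP raises the barrier, counted from the separated molecules, by 3.2 kcal/mol; both barriers are in electronic energy in the gas phase. With the basis set of the third single point, set against B3LYP-D3(BJ)/def2-SVP, ωB97X-D/def2-TZVP//B3LYP-D3(BJ)/def2-SVP raises the barrier, counted from the separated molecules, by 6.1 kcal/mol; both barriers are in electronic energy in the gas phase.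

The barriers themselves stand in the same order of levels, headed by the geometry's own. With the saddle point and the minima on both sides kept as optimised at B3LYP-D3(BJ)/def2-SVP, the barrier in electronic energy above the separated molecules in the gas phase comes to 20.4 kcal/mol at B3LYP-D3(BJ)/def2-SVP, 27.9 kcal/mol at B3LYP/6-31G(d), 28.7 kcal/mol at B3LYP/def2-SVP, 23.7 kcal/mol at B3LYP-D3(BJ)/def2-TZVP, 23.6 kcal/mol at ωB97X-D/def2-SVP and 26.5 kcal/mol at ωB97X-D/def2-TZVP.

Now the two ends of the path, from the separate diene and aldehyde to the drawn product. The geometry's own level assigns the step a -19.1 kcal/mol reaction energy at B3LYP-D3(BJ)/def2-SVP in the gas phase, in electronic energy, between the separate, relaxed molecules of the two sides. The pair that opened the sequence assigns a -12.9 kcal/mol reaction energy at B3LYP/6-31G(d)//B3LYP-D3(BJ)/def2-SVP in the gas phase, in electronic energy, between the separate, relaxed molecules of the two sides and a -13.1 kcal/mol reaction energy at B3LYP/def2-SVP//B3LYP-D3(BJ)/def2-SVP in the gas phase, in electronic energy, between the separate, relaxed molecules of the two sides. Then come a -12.9 kcal/mol reaction energy at B3LYP-D3(BJ)/def2-TZVP//B3LYP-D3(BJ)/def2-SVP in the gas phase, in electronic energy, between the separate, relaxed molecules of the two sides and a -25.6 kcal/mol reaction energy at ωB97X-D/def2-SVP//B3LYP-D3(BJ)/def2-SVP in the gas phase, in electronic energy, between the separate, relaxed molecules of the two sides. The sequence closes with a -20.0 kcal/mol reaction energy at ωB97X-D/def2-TZVP//B3LYP-D3(BJ)/def2-SVP in the gas phase, in electronic energy, between the separate, relaxed molecules of the two sides.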